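I start with the ring of reacting atoms in `CC[N+:7](=[CH2:1])[O-:2].C[C:9](C)=[CH:3]C(F)(F)F>>CC[N:7]1[CH2:1][C:9](C)(C)[C@@H:3](C(F)(F)F)[O:2]1`. At the saddle point that ring has five atoms: C1, N7, O2, C3 and C9. Now I read the structures, atom by atom. C1 is a methylene end, double-bonded to N7. N7 carries the formal positive charge and an ethyl group. O2 sits on N7 and carries the formal negative charge. On the other partner, C9 bears two methyl groups and C3 bears the trifluoromethyl group, with a double bond between them. In the product both formal charges are gone. Two bonds form: C1-C9 and O2-C3. C1-N7 drops to a single bond. C9-C3 drops to a single bond.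

As drawn, from left to right, this step is a 1,3-dipolar cycloaddition of a nitrone to an alkene.

The saddle point is exo. I fix the structures now. The saddle point and the minima on both sides were optimised at B3LYP-D3(BJ)/def2-SVP. Every other level I take up is a single point on those geometries. Three questions stay open. How high is the barrier at the level of the optimisation? What reaction energy goes with it? How far do the numbers differ from level to level?

Here the level is B3LYP-D3(BJ)/def2-SVP in the gas phase, energies are told in electronic energy and a barrier is measured from the separated molecules, save where something else is named.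

I start at home, where the calculation gives an 8.4 kcal/mol barrier at B3LYP-D3(BJ)/def2-SVP in the gas phase, in electronic energy, above the separated molecules. For the whole step I note a -29.2 kcal/mol reaction energy at B3LYP-D3(BJ)/def2-SVP in the gas phase, in electronic energy, between the separate, relaxed molecules of the two sides.

I keep the name of the first level in view and change the basis set alone. That brings me to B3LYP-D3(BJ)/6-31G(d). On the same geometries I write down an 8.5 kcal/mol barrier at B3LYP-D3(BJ)/6-31G(d)//B3LYP-D3(BJ)/def2-SVP in the gas phase, in electronic energy, above the separated molecules. Next to it I write a -30.7 kcal/mol reaction energy at B3LYP-D3(BJ)/6-31G(d)//B3LYP-D3(BJ)/def2-SVP in the gas phase, in electronic energy, between the separate, relaxed molecules of the two sides. Going from B3LYP-D3(BJ)/def2-SVP to B3LYP-D3(BJ)/6-31G(d)//B3LYP-D3(BJ)/def2-SVP, in electronic energy in the gas phase, moves the barrier, counted from the separated molecules, by 0.1 kcal/mol: the two values count as about the same.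

Now I change the functional and return to the basis set of the optimisation. The level is ωB97X-D/def2-SVP. What stands there for the barrier? I find a 10.4 kcal/mol barrier at ωB97X-D/def2-SVP//B3LYP-D3(BJ)/def2-SVP in the gas phase, in electronic energy, above the separated molecules. The step carries a -36.0 kcal/mol reaction energy at ωB97X-D/def2-SVP//B3LYP-D3(BJ)/def2-SVP in the gas phase, in electronic energy, between the separate, relaxed molecules of the two sides. Going from B3LYP-D3(BJ)/def2-SVP to ωB97X-D/def2-SVP//B3LYP-D3(BJ)/def2-SVP, in electronic energy in the gas phase, raises the barrier, counted from the separated molecules, by 2.0 kcal/mol.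

I keep that name and take the other basis set, which gives ωB97X-D/6-311+G(d,p). On those geometries I now have a 14.7 kcal/mol barrier at ωB97X-D/6-311+G(d,p)//B3LYP-D3(BJ)/def2-SVP in the gas phase, in electronic energy, above the separated molecules. Beside it stands a -30.1 kcal/mol reaction energy at ωB97X-D/6-311+G(d,p)//B3LYP-D3(BJ)/def2-SVP in the gas phase, in electronic energy, between the separate, relaxed molecules of the two sides. Going from B3LYP-D3(BJ)/def2-SVP to ωB97X-D/6-311+G(d,p)//B3LYP-D3(BJ)/def2-SVP, in electronic energy in the gas phase, raises the barrier, counted from the separated molecules, by 6.3 kcal/mol.

One level remains: M06-2X/6-311+G(d,p). What does it give for the same saddle point? I read a 13.1 kcal/mol barrier at M06-2X/6-311+G(d,p)//B3LYP-D3(BJ)/def2-SVP in the gas phase, in electronic energy, above the separated molecules. The step has a -33.7 kcal/mol reaction energy at M06-2X/6-311+G(d,p)//B3LYP-D3(BJ)/def2-SVP in the gas phase, in electronic energy, between the separate, relaxed molecules of the two sides. Going from B3LYP-D3(BJ)/def2-SVP to M06-2X/6-311+G(d,p)//B3LYP-D3(BJ)/def2-SVP, in electronic energy in the gas phase, raises the barrier, counted from the separated molecules, by 4.7 kcal/mol.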